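`C=C[O:2][C:6](=O)[C:7]#[CH:5]`

A: Start with the bonds. Two have to be made, O2-C7 and C6-C5, and one has to go, C6-O2. The reactant is `C=C[O:2][C:6](=O)[C:7]#[CH:5]` and the product is `C=C[O:2][c:7]1[cH:5][c:6]1=O`.

B: Let me read that off the drawing. O2 carries the vinyl group and is attached to the carbonyl carbon C6. C6 is attached to C7, and C7 is triply bonded to the terminal carbon C5.

A: Yes. In the product O2 is bonded to C7. C5, C6 and C7 make a ring of three carbons, and C6 keeps its carbonyl oxygen.

B: So the vinyloxy group moves from one carbon to its neighbour, and a ring closes. Which atoms take part at the saddle point?

A: O2, C6, C7 and C5. The reacting atoms form a ring of four atoms at the transition state.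

B: Then my questions. Do the three bonds change as one event or in a sequence? Where on the path does the transition state lie? How high is it?

A: Two conventions are needed for that. For the energies, what follows is electronic energy at B3LYP-D3(BJ)/def2-SVP in the gas phase wherever nothing else is named, with each barrier counted from the minimum at the reactant end of the path. For the bonds, the bond orders are of Wiberg's kind, in the IAO basis.

B: Begin at the reactant end. How do O2 and its two carbon partners stand there?

A: By the computed path, at 1% of the stretch of the path in which the bonds change the electronic energy at B3LYP-D3(BJ)/def2-SVP in the gas phase is 14.2 kcal/mol above the minimum at the reactant end of the path, with O2-C7 at 2.20 Å (bond order 0.04), C6-C5 at 2.62 Å (0.03), C6-O2 at 1.45 Å (0.88).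

B: Now move on to the top. The thing to look at is O2 between C6 and C7, and the gap from C6 to C5.

A: The calculation finds that at 30% of that stretch the energy is 61.2 kcal/mol, with O2-C7 at 1.78 Å (bond order 0.42), C6-C5 at 2.53 Å (0.09), C6-O2 at 1.97 Å (0.27).

B: Is that point the saddle point itself?

A: It is: the transition state comes at 30% of the stretch of the path in which the bonds change.

B: What about the sequence of the two bonds at O2?

A: In the calculation, along the path C6-O2 changes before O2-C7.

B: And the closure of the three-carbon ring?

A: There along the path C6-C5 lags behind O2-C7.

B: Does anything rest between the shift of the oxygen and the closure of the ring?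

A: As to the shape, the path runs in two stages through a single transition state, with no minimum between them.

B: That leaves the height. What does the climb cost?

A: The geometry's own method gives a barrier of 61.2 kcal/mol in electronic energy above the minimum at the reactant end of the path at B3LYP-D3(BJ)/def2-SVP in the gas phase.

B: And with the second functional on the same geometries?

A: The single-point energies give a barrier of 64.6 kcal/mol in electronic energy above the minimum at the reactant end of the path at ωB97M-V/def2-TZVP//B3LYP-D3(BJ)/def2-SVP in the gas phase.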